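In `C[CH:2]=[C:3]=O.CC(C)[CH:6]=[O:9]>>CC(C)[C@H:6]1[C@@H:2](C)[C:3](=O)[O:9]1`, two bonds have to be made: C2-C6 forms and C3-O9 forms. Nothing gets cut outright: C2-C3 drops to a single bond and C6-O9 drops to a single bond. Read as a synthetic chemist reads a scheme, this is the ketene `CC=C=O` meeting the aldehyde `CC(C)C=O`.

Start with the ketene. C2 carries the methyl group and one hydrogen, and C3 is the central carbon, double-bonded to C2 on one side and to its own oxygen on the other. That outer oxygen stays on C3 as a carbonyl oxygen in the product. Now the aldehyde. C6 is the carbonyl carbon, with the isopropyl group and one hydrogen on it, and O9 is its oxygen.

Match up the ends. The new carbon-carbon link joins C2 to C6, so the carbon with the methyl group ends up bonded to the carbon with the isopropyl group. The new carbon-oxygen link joins C3 to O9, so the aldehyde oxygen becomes the ring oxygen of an ester. The product `CC(C)[C@@H:6]1[O:9][C:3](=O)[C@@H:2]1C` is a lactone with a four-membered ring. Walking round it, one passes C2, C3, O9 and C6 and arrives back at C2.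

Count the bonds and the drawing balances. C3 has gone from two double bonds to one double bond and two single bonds. C6 swaps its double bond to O9 for a single bond to O9 and a single bond to C2. C2 and C6 are both stereocentres in the drawn product. Every atom of both molecules ends up in the product, with no by-product to remove.

How high is the climb to the saddle point of this step?

Each number in a solvent rests on single points at the gas-phase geometries, in electronic energy at B3LYP-D3(BJ)/def2-SVP, and is set against the gas phase; the barrier is counted from the complex of the two partners; up to 0.5 kcal/mol counts as about the same. The calculation gives a barrier of 24.6 kcal/mol in the gas phase. For acetonitrile, the conductor-like model lowers the barrier by 1.1 kcal/mol; SMD lowers it by 1.3 kcal/mol. For toluene, the conductor-like model lowers the barrier by 0.5 kcal/mol; SMD lowers it by 0.7 kcal/mol: the first counts as about the same as in the gas phase. In the conductor-like model the barrier comes out 0.6 kcal/mol lower in acetonitrile than in toluene. The charges are IAO charges. The labelled atoms are C2, the ketene carbon with the methyl group, C3, the central ketene carbon, C6, the aldehyde carbon, and O9, the aldehyde oxygen; C2-C6 forms, C3-O9 forms, C2-C3 drops to a single bond and C6-O9 drops to a single bond. Signs aside, the labelled atoms bear about as much charge at the transition state as at the reactant end of the path. In every 100 steps computed alike whose labelled atoms bear about as much charge, signs aside, at the transition state, acetonitrile in the conductor-like model lowers the barrier in 51, raises it in 16 and leaves it about the same in 33: this step belongs to the 51 with the lower barrier; in SMD acetonitrile lowers this step's barrier.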